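`Fc1ccc([C:7]#[N+:2][O-:8])cc1.C[C:4](C=O)=[CH2:1]>>C[C@@:4]1(C=O)[O:8][N:2]=[C:7](c2ccc(F)cc2)[CH2:1]1`

`Fc1ccc([C:7]#[N+:2][O-:8])cc1.C[C:4](C)=[CH2:1]>>C[C:4]1(C)[O:8][N:2]=[C:7](c2ccc(F)cc2)[CH2:1]1`

Read from left to right, both reactions drawn here are of one class: each is a 1,3-dipolar cycloaddition of a nitrile oxide to an alkene.

The single change between the two structures is one group on C4: the formyl member has a formyl group there, and the methyl member has a methyl group in its place. Everything else in the starting materials is common to both. C4 carries a further methyl group in each member and is doubly bonded to C1, a methylene end with two hydrogens. The alkene in the formyl member is methacrolein, and the alkene in the methyl member is isobutene. The other partner is the same nitrile oxide in both: C7 is triply bonded to N2, N2 is bonded to O8, and a para-fluorophenyl ring sits on C7. As drawn, N2 carries the positive charge and O8 the negative one.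

In both reactions two bonds form: C7-C1 and O8-C4. C7-N2 drops to a double bond, and C1-C4 drops to a single bond. That puts the changed group directly on an atom that gains a bond.

Each product is an isoxazoline, a ring of five atoms running O8, N2, C7, C1, C4. The fluorophenyl ring stays on C7. In the formyl member's product, C4 bears four different groups and is drawn as a single stereocentre; in the methyl member's product, C4 bears two methyl groups.

The energies in both media rest on the geometries optimised in the gas phase; a barrier means, for both members, the height above the separated molecules; every barrier below is an electronic energy at B3LYP-D3(BJ)/def2-SVP; no lower barrier is named where the two lie within 1.0 kcal/mol.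

The formyl member's barrier stands at 7.0 kcal/mol and the methyl member's at 8.2 kcal/mol in the gas phase: the formyl member has the lower barrier, by 1.2 kcal/mol.

For the formyl member the barrier in a conductor-like polarizable continuum model of toluene is 7.6 kcal/mol, for the methyl member it is 9.1 kcal/mol; between the two lies a gap of 1.5 kcal/mol, the formyl member being the lower.

The barriers move by +0.6 kcal/mol for the formyl member and by +0.9 kcal/mol for the methyl member between the gas phase and the conductor-like model of toluene; with its sign, as the methyl member's barrier less the formyl member's, the gap reads +1.2 kcal/mol and then +1.5 kcal/mol: a move of 0.3 kcal/mol.

With 781 pairs of 884 reactions of this class counted, the sizes of the moves have these medians: 0.9 kcal/mol for a barrier, 0.2 kcal/mol for a gap; for eight of ten gaps the move is 0.4 kcal/mol or less; of the 445 pairs whose gap is called in the gas phase, the order in the conductor-like model of toluene is the same in 420, the reverse in none and too close to call in 25; this pair is one of those counted.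

When a further pair of the class is taken up, the estimate of the gap in the conductor-like model of toluene is the gap in the gas phase, to within 0.4 kcal/mol in eight cases of ten; the barriers themselves move at least twice as far: 0.9 kcal/mol in the median against 0.2 kcal/mol; how true the continuum model is lies outside these numbers.

This pair's gap moves by 0.3 kcal/mol, within the allowance of 0.4 kcal/mol; and the order stands: the lower barrier is the formyl member's in the gas phase and in the conductor-like model of toluene.

How often such an estimate holds was counted on some computed cases of the class; for further cases it may hold less often.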